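`N#CC[N:6]=[N+:9]=[N-:7].CO[C:5]1=[CH:4]CCC1=O`

How does exchanging the ethyl group on N6 of the azide for a cyanomethyl group change the barrier of its cycloaddition to the methoxy ketone, and what differs at the transition state?

The cyanomethyl member is drawn as `N#CC[N:6]=[N+:9]=[N-:7].CO[C:5]1=[CH:4]CCC1=O>>CO[C@:5]12C(=O)CC[C@H:4]1[N:7]=[N:9][N:6]2CC#N`. N6 of the azide carries the cyanomethyl group, whose cyano group is joined to N6 through one methylene carbon. In the ethyl member the azide is `CC[N:6]=[N+:9]=[N-:7]`, with an ethyl group on N6 and the ring partner unchanged. On that partner, C5 carries the methoxy group and is bonded to the ring carbonyl carbon, while C4 carries one hydrogen. Two bonds form, N6-C5 and N7-C4, and C5-C4 and N6-N9 each drop to a single bond. The varied group therefore sits directly on an atom that gains a bond.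

From the structures one would expect the azide to act as the electron donor towards the alkene. An ethyl group should keep the azide's occupied orbitals high in energy. The forecaster reasoned that a cyano group would pull on those orbitals by induction through the intervening carbon. That pull should weaken the azide's donation. The forecaster concluded that the ethyl member would have the lower barrier, and it guessed the size of the gap as well.

What follows is electronic energy at ωB97M-V/def2-TZVP on geometries from B3LYP-D3(BJ)/def2-SVP in the gas phase, with each barrier counted from the separated molecules, wherever nothing else is named. The ranking of the two barriers: the blind forecast that the ethyl member would have the lower barrier does not hold: the barrier in electronic energy above the separated molecules at ωB97M-V/def2-TZVP//B3LYP-D3(BJ)/def2-SVP in the gas phase for the ethyl member, 19.6 kcal/mol, is higher than that for the cyanomethyl member, 17.5 kcal/mol. The blind forecast of 2.0 kcal/mol for the gap by which the ethyl member would lie below the other, both barriers taken in electronic energy above the separated molecules at ωB97M-V/def2-TZVP//B3LYP-D3(BJ)/def2-SVP in the gas phase, came out 4.1 kcal/mol too large. In the calculation, the barrier in electronic energy above the separated molecules at ωB97M-V/def2-TZVP//B3LYP-D3(BJ)/def2-SVP in the gas phase of the cyanomethyl member lies 2.1 kcal/mol below that of the ethyl member. For comparison, the barrier in electronic energy above the separated molecules at B3LYP-D3(BJ)/def2-SVP in the gas phase for the ethyl member, 12.5 kcal/mol, is higher than that for the cyanomethyl member, 10.2 kcal/mol.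

Now the transition state, where the reacting atoms form a ring of five atoms. By bond order is meant the Wiberg bond order in the IAO basis, by charge the IAO charge, at B3LYP-D3(BJ)/def2-SVP. The bond to ask about is N6-C5, at the nitrogen that bears the varied group, and then N7-C4. At the transition state of the ethyl member, N7-C4 is further along than N6-C5, and N7-C4 is further along than N6-C5 at the transition state of the cyanomethyl member. Along the path, the transition state is early in both members. Between the members, the two members are about the same in the share of its change in bond order that N6-C5 has made, the share of its change in bond order that N7-C4 has made, the charge on N6, the charge on C5 and the charge on C4, all at the transition state.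

The step ends at the products, `CO[C@:5]12C(=O)CC[C@H:4]1[N:7]=[N:9][N:6]2CC#N` and `CC[N:6]1[N:9]=[N:7][C@@H:4]2CCC(=O)[C@@:5]21OC`, each with a new five-membered ring of N6, N9, N7, C4 and C5. For these two ends of the path, the reaction energy in electronic energy between the separate, relaxed molecules of the two sides at ωB97M-V/def2-TZVP//B3LYP-D3(BJ)/def2-SVP in the gas phase for the ethyl member, -27.5 kcal/mol, is higher than that for the cyanomethyl member, -29.2 kcal/mol.

The atom left to ask about is N7, the azide end that bonds to C4. The charge on N7 at the transition state of the ethyl member, -0.21 e, is more negative than that at the transition state of the cyanomethyl member, -0.16 e.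

Which way does the charge on N7 at the transition state go with the barrier in this pair?

In this pair the lower barrier in electronic energy above the separated molecules at ωB97M-V/def2-TZVP//B3LYP-D3(BJ)/def2-SVP in the gas phase goes with the less negative charge on N7 at the transition state.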